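Start with the ring of six reacting atoms at the saddle point of this step: `CS[C:6]([O:4][C@@H:5](CCOC(C)=O)[CH2:9]C)=[S:1]>>CC(=O)OCC/[CH:5]=[CH:9]\C.CS[C:6](=[O:4])[SH:1]`. Which atoms are they? Walk round the ring and you meet H9, S1, C6, O4, C5 and C9. As drawn, from left to right, this step is a Chugaev elimination.

Now read the left side. C6 has a double bond to S1, a single bond to O4 and a methylsulfanyl group. O4 is joined to C5, C5 carries a chain ending in an acetate group, and C9 is the neighbour of C5 and holds H9. What must change? On the right, the former H9 stands on S1, so the H9-S1 bond forms and the H9-C9 bond breaks. The C5-O4 bond breaks in the same step. C9-C5 rises to a double bond, O4-C6 rises to a double bond, and C6-S1 drops to a single bond.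

The saddle point and the minima on both sides were optimised at B3LYP-D3(BJ)/def2-SVP, and each further level you meet today is a single point on those structures. So two questions are open. How high is the barrier at each level, and what is the reaction energy?

For the energies, here the level is B3LYP-D3(BJ)/def2-SVP in the gas phase, energies are told in electronic energy and a barrier is measured from the reactant at its lowest located minimum, save where something else is named. The calculation places the step at a barrier that comes to 36.5 kcal/mol above the reactant at its lowest located minimum, in electronic energy at B3LYP-D3(BJ)/def2-SVP in the gas phase. With it comes a 16.4 kcal/mol reaction energy between the separate, relaxed molecules of the two sides, in electronic energy at B3LYP-D3(BJ)/def2-SVP in the gas phase.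

What does M06-2X/6-311+G(d,p) give? You get a barrier that comes to 41.9 kcal/mol above the reactant at its lowest located minimum, in electronic energy at M06-2X/6-311+G(d,p)//B3LYP-D3(BJ)/def2-SVP in the gas phase. Beside it stands a 16.0 kcal/mol reaction energy between the separate, relaxed molecules of the two sides, in electronic energy at M06-2X/6-311+G(d,p)//B3LYP-D3(BJ)/def2-SVP in the gas phase. Going from B3LYP-D3(BJ)/def2-SVP to M06-2X/6-311+G(d,p)//B3LYP-D3(BJ)/def2-SVP, in electronic energy in the gas phase, raises the barrier, counted from the reactant at its lowest located minimum, by 5.4 kcal/mol.

Next, take ωB97X-D/def2-SVP. Here the step has a barrier that comes to 42.6 kcal/mol above the reactant at its lowest located minimum, in electronic energy at ωB97X-D/def2-SVP//B3LYP-D3(BJ)/def2-SVP in the gas phase. The two sides are separated by a 17.6 kcal/mol reaction energy between the separate, relaxed molecules of the two sides, in electronic energy at ωB97X-D/def2-SVP//B3LYP-D3(BJ)/def2-SVP in the gas phase. Going from B3LYP-D3(BJ)/def2-SVP to ωB97X-D/def2-SVP//B3LYP-D3(BJ)/def2-SVP, in electronic energy in the gas phase, raises the barrier, counted from the reactant at its lowest located minimum, by 6.1 kcal/mol.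

Now keep that functional and change the basis set: what does ωB97X-D/def2-TZVP give? The step now shows a barrier that comes to 40.7 kcal/mol above the reactant at its lowest located minimum, in electronic energy at ωB97X-D/def2-TZVP//B3LYP-D3(BJ)/def2-SVP in the gas phase. Alongside it you find a 12.7 kcal/mol reaction energy between the separate, relaxed molecules of the two sides, in electronic energy at ωB97X-D/def2-TZVP//B3LYP-D3(BJ)/def2-SVP in the gas phase. Going from B3LYP-D3(BJ)/def2-SVP to ωB97X-D/def2-TZVP//B3LYP-D3(BJ)/def2-SVP, in electronic energy in the gas phase, raises the barrier, counted from the reactant at its lowest located minimum, by 4.2 kcal/mol.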